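We begin with `O=c1cc(N2CCN([CH2:2][C@@H:6]3[CH2:4][CH2:5][C@@H:1]([O:8]S(=O)(=O)c4ccc5ccccc5c4)[CH2:3][CH2:7]3)CC2)sc2c([N+](=O)[O-])cc(C(F)(F)F)cc12`. At the far end we put our marker on the fused bicycle, a benzene ring carrying nitro and trifluoromethyl groups and sharing an edge with a sulfur-containing ring that holds a ketone. From that sulfur ring we step onto the piperazine, cross to its opposite nitrogen, and pass through the methylene C2 to reach C6. Both energies and geometries were taken from OrbMol v2, a neural network potential. The path C6-C7-C3-C1-C5-C4 runs around the saturated ring, and C1 sits directly across from C6. On C1 hangs O8, the oxygen of a naphthalene sulfonate ester. What happens here is a cyclohexane ring leaving its chair. Which chair do we start from, and where do C2 and O8 point? What shape does the ring reach at the far minimum? How far does its pucker travel along the way? The chair is the one in which C2 on C6 is equatorial and O8 on C1 is equatorial. From the chair the ring goes over to a twist-boat. The total pucker of the ring moves from 0.58 Å through 0.60 Å at the top of the barrier to 0.78 Å. The potential aims to copy ωB97M-V in def2-TZVPD. Now we write the energies on the board. Values are gas-phase electronic energy, measured from the first minimum. Between the chair and the twist-boat, the path crosses a saddle point 10.9 kcal/mol above the start. The barrier is that of a single initial conformer. The step ends 6.0 kcal/mol above its start. The twist-boat then faces a barrier of 4.9 kcal/mol for the way back. Other ways out of this chair, and the other chair, were not computed.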